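Which bonds have to be made and broken in `CC(C)(C)C[CH2:6][C:8](=O)[CH:9]=[N+:3]=[N-:2]>>CC(C)(C)C[CH2:6][CH:9]=[C:8]=O.[N:3]#[N:2]`?

C6-C9 forms, while C6-C8 and C9-N3 break. The step drawn here, read from left to right, is a Wolff rearrangement. Let us take the structures one at a time. The reactant `CC(C)(C)C[CH2:6][C:8](=O)[CH:9]=[N+:3]=[N-:2]` is a diazo ketone. Its carbonyl carbon, C8, is bonded to oxygen, to C6 and to C9. C6 is a methylene carbon that bears a neopentyl group. C9 carries one hydrogen and is doubly bonded to N3, which has the positive formal charge, while the terminal N2 has the negative one. In the step, C6 passes from C8 to C9, and N3 leaves C9 along with N2. C8-C9 rises to a double bond. The organic product `CC(C)(C)C[CH2:6][CH:9]=[C:8]=O` is a ketene, in which C8 is doubly bonded to both C9 and oxygen. The other product is dinitrogen, `[N:3]#[N:2]`, in which N3-N2 is a triple bond.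

Barriers are told in electronic energy, at B3LYP-D3(BJ)/def2-SVP; each barrier stands above the reactant at its lowest located minimum; the structures are the gas-phase ones throughout, and a solvent model is laid on them in single-point calculations. For this step a barrier of 43.0 kcal/mol in a conductor-like polarizable continuum model of acetonitrile stands beside one of 43.6 kcal/mol in the SMD (solvation model based on density) continuum model of acetonitrile, a shift of +0.6 kcal/mol with the change of model. Across the 110 steps counted in this class, this change of model moves the barrier by +0.6 kcal/mol in the median; +0.3 kcal/mol to +0.8 kcal/mol covers eight of ten steps; this step, itself counted, lies within that span. Turning to a further step of this class, its barrier in the conductor-like model of acetonitrile plus 0.6 kcal/mol stands for the one in the SMD model of acetonitrile; the margin that goes with the estimate is 0.3 kcal/mol, the farthest that the span runs from its median; the margin tells how well the one model's barrier can stand in for the other's, nothing on either model's accuracy. For the step at hand, 43.0 kcal/mol plus 0.6 kcal/mol gives 43.6 kcal/mol, the very value computed in the SMD model of acetonitrile, to the tenth; with nothing added the gap would be 0.6 kcal/mol. On the same geometries the more reliable ωB97M-V/def2-TZVP puts this step's gas-phase barrier 10.2 kcal/mol lower than B3LYP-D3(BJ)/def2-SVP does.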